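To the forecaster, the step from `C[C:5]1=[CH:7][C:4](=[O:3])[N:8](C)C1` to `C[N:8]1C[C@@:5]1(C)[CH:7]=[C:4]=[O:3]` was a shift of the ring nitrogen from one end of a three-carbon unit to the other. The drawn structures show what has to happen. In the reactant N8 is bonded to the carbonyl carbon C4 inside a ring of five atoms. In the product N8 sits in a ring of three atoms that contains C5, and C4 stands outside it as the middle carbon of a ketene. N8-C5 forms and N8-C4 breaks. The reacting atoms N8, C4, C7 and C5 close a ring of four atoms at the saddle point.

The forecaster reasoned that the reactant would draw stability from the interplay of the nitrogen lone pair with the carbonyl group and from the conjugation of the ring double bond with that carbonyl group. It reasoned that the product would give all of this up for a three-membered ring and a ketene. The two methyl groups were thought to help somewhat, but the forecaster judged that they could not make up for the loss. The forecaster also thought that the swing of the nitrogen across so short a unit would be geometrically awkward. The product was therefore expected to lie high above the reactant, and the barrier was expected to be very high. From the high-lying product the forecaster inferred that the transition state should look like the product. The amide bond was expected to be long and largely broken there, and the new bond to nitrogen was expected to be close to made.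

The geometry comes before the energies. For the new bond of the small ring, the calculation gives N8-C5 measuring 1.80 Å at the transition state, against N8-C5 measuring 1.46 Å at the product end of the path. On this distance, the blind forecast of 1.95 Å for N8-C5 at the transition state came out 0.15 Å too long, which counts as a hit. For the amide bond the calculation gives N8-C4 measuring 1.62 Å, against N8-C4 measuring 1.39 Å at the reactant end of the path. On this distance, the blind forecast of 2.10 Å for N8-C4 at the transition state came out 0.48 Å too long.

How far have the two bonds come in their bond orders? A word on definitions: bond orders are Wiberg bond orders in the IAO basis and charges are IAO charges, at B3LYP-D3(BJ)/def2-SVP. By the calculation, N8-C5 stands at 56% of its change in bond order at the transition state, and N8-C4 stands at 39% of its change in bond order. In the same calculation, the two forming and breaking bonds have made 48% of their change in bond order on average. On the place of the saddle point along the path, the blind forecast that the transition state would be late does not hold: the saddle point is central.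

The energies remain, and their convention is this: unless something else is named, an energy here is an electronic energy at ωB97M-V/def2-TZVP on geometries from B3LYP-D3(BJ)/def2-SVP in the gas phase, and a barrier is counted from the minimum at the reactant end of the path. For the two ends of the path the calculation gives a reaction energy in electronic energy between the minima at the two ends of the path at ωB97M-V/def2-TZVP//B3LYP-D3(BJ)/def2-SVP in the gas phase that comes to 52.0 kcal/mol. For the climb to the saddle point the calculation gives a barrier of 80.3 kcal/mol in electronic energy above the minimum at the reactant end of the path at ωB97M-V/def2-TZVP//B3LYP-D3(BJ)/def2-SVP in the gas phase. On this height, the blind forecast of 60.0 kcal/mol for the barrier in electronic energy above the minimum at the reactant end of the path at ωB97M-V/def2-TZVP//B3LYP-D3(BJ)/def2-SVP in the gas phase came out 20.3 kcal/mol too low.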